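Which bonds change in `Fc1ccc([N:9]=[N+:1]=[N-:4])cc1.CS[C:7]#[C:6]C>>CS[c:7]1[n:9](-c2ccc(F)cc2)[n:1][n:4][c:6]1C`, and how high is the barrier of this step?

Two bonds have to be made, N9-C7 and N4-C6, and no bond has to be broken outright, while N9-N1, N1-N4 and C7-C6 each lose bond order. As drawn, from left to right, this step is a 1,3-dipolar cycloaddition of an azide to an alkyne.

Let us go through the partners slowly. `[N-:4]=[N+:1]=[N:9]c1ccc(F)cc1` is the azide: a chain of three nitrogen atoms, N9, N1 and N4, with the formal positive charge on N1 and the formal negative charge on N4. N9 is the inner end of that chain. It is bonded to a benzene ring, and that ring has a fluorine atom para to N9. N4 is the outer end and bears no substituent. N1 stands between them, double-bonded to each as drawn.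

`C[C:6]#[C:7]SC` is the alkyne, with C7 and C6 joined by the triple bond. C7 bears a sulfur atom, which carries a methyl group. C6 bears a methyl group directly. Neither alkyne carbon has a hydrogen atom. The two ends of the alkyne differ, and the two ends of the azide differ as well. The drawing pairs them in one definite way: N9, the nitrogen with the benzene ring, meets C7, the carbon with sulfur, and N4, the bare nitrogen, meets C6, the carbon with the methyl group.

The product `CS[c:7]1[c:6](C)[n:4][n:1][n:9]1-c1ccc(F)cc1` has one new five-membered ring, made of C7, N9, N1, N4 and C6. In that ring N9 bears the fluorophenyl group, C7 the sulfur atom and C6 the methyl group, while N1 and N4 bear no substituent, and the formal charges of the azide are gone.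

Barriers from the separated molecules, in electronic energy, in the gas phase, on geometries optimised at B3LYP-D3(BJ)/def2-SVP. From B3LYP/def2-SVP to B3LYP-D3(BJ)/def2-SVP this step's barrier goes from 21.9 kcal/mol to 14.3 kcal/mol: by -7.6 kcal/mol. For that change the class's median is -6.6 kcal/mol over 125 steps computed alike; eight of ten lie between -8.0 kcal/mol and -5.2 kcal/mol; this step lies inside that span. The barrier at B3LYP/def2-SVP with the class's median added came within 1.4 kcal/mol of the barrier at B3LYP-D3(BJ)/def2-SVP in eight of ten or more of these steps: allow for as much on a next step of the class. For this step too the sum came within the allowance: 15.3 kcal/mol, 1.0 kcal/mol from its barrier at B3LYP-D3(BJ)/def2-SVP.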